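`CC(=O)[C:8]1=[C:5](C(F)(F)F)[O:9][C:10](=[O:1])[C:3]1=[O:6]`

An acetyl group sits on C8 and a trifluoromethyl group on C5, the two carbons joined by the ring double bond C8-C5 of the reactant `CC(=O)[C:8]1=[C:5](C(F)(F)F)[O:9][C:10](=[O:1])[C:3]1=[O:6]`. The remaining ring positions hold oxygen functions: O9 links C5 to C10, C10 carries O1 as a carbonyl group, and C3 carries O6 as another carbonyl group and closes the ring to C8. The ring has five members, C8, C5, O9, C10 and C3, and the carbonyl carbons C10 and C3 stand next to each other. C10 has three neighbours, O9, O1 and C3, and bears no substituent beyond them. C3 has the neighbours C10, C8 and O6. C8 thus stands between C5 and C3 and also bears the acetyl group, whose own carbonyl carbon is attached directly to it. Drawn with labels on the reacting atoms, the step runs `CC(=O)[C:8]1=[C:5](C(F)(F)F)[O:9][C:10](=[O:1])[C:3]1=[O:6]>>CC(=O)[C:8]([C:5](C(F)(F)F)=[O:9])=[C:3]=[O:6].[C-:10]#[O+:1]`. As drawn, from left to right, this step is a loss of carbon monoxide from a furan-2,3-dione to an alpha-oxoketene.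

Two bonds of the ring break in this step, O9-C10 and C10-C3. Both belong to C10, and that atom leaves the ring with O1 attached, as carbon monoxide, `[C-:10]#[O+:1]`. In this small molecule C10-O1 rises to a triple bond. The drawn structures show no new connection between atoms: the remaining bonds of the ring stay in place as a open chain running from O9 through C5 and C8 to C3, and their orders are what changes. O9 stays on C5, and O9-C5 rises to a double bond. C5 thereby becomes a carbonyl carbon that still carries the trifluoromethyl group. C8-C5 drops to a single bond. C3 keeps O6, and C3-C8 rises to a double bond. C8, C3 and O6 then make up the ketene unit of the product `CC(=O)[C:8](=[C:3]=[O:6])[C:5](=[O:9])C(F)(F)F`. The acetyl group remains on C8, which now carries the ketene carbon C3, the carbonyl carbon C5 and the acetyl carbonyl carbon as its three neighbours.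

Energies are electronic, at B3LYP-D3(BJ)/def2-SVP in the gas phase, counted from the minimum at the reactant end of the path; how far a bond has come means the share made of its change in Wiberg bond order between the path's two ends. 25.4 kcal/mol up to the saddle point, +13.6 kcal/mol from end to end of the path. The saddle point has O9-C10 at 2.12 Å (bond order 0.20) and C10-C3 at 2.06 Å (bond order 0.38). On the mean the two breaking bonds have come 68% of their way at the saddle point; the 158 steps of its class computed alike show a median of 69%, eight of ten between 65% and 74%: this step lies inside that span. Halved at the median of their reaction energies, +18.8 kcal/mol, these steps show a median of 67% at the saddle points of the less uphill half and of 72% in the other half: in this class the bonds have come less far at the saddle points of the less uphill steps; this step is of the less uphill half. Beside two other classes computed alike, from the most downhill on, each with its median reaction energy and the median of how far the bonds have come at its saddle points: a retro-Diels-Alder loss of dinitrogen from a 3,6-dihydropyridazine to a diene, 274 steps: -31.5 kcal/mol, 38%; a Claisen-type [3,3]-sigmatropic rearrangement of an allyl vinyl or allyl aryl ether, sulfide or amine, 2,117 steps: -16.3 kcal/mol, 44%; this step's class, 158 steps: +18.8 kcal/mol, 69%. In 78 of every 100 steps of this step's class the bond that stands in O9-C10's place is further along at the saddle point than the one in C10-C3's, in 0 the other way round; in 22 the two are level or no call can be made; in this step O9-C10 is the further along.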